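To make, reading `[CH2:7]=[S+:5][O-:3].FC(F)(F)[C:4]1=[CH:6]CCC1>>FC(F)(F)[C@@:4]12CCC[C@@H:6]1[O:3][S:5][CH2:7]2` from left to right: C7-C4 and O3-C6. To break: one bond of each double bond, as C7-S5 drops to a single bond and C4-C6 drops to a single bond. As drawn, from left to right, this step is a 1,3-dipolar cycloaddition of a sulfine (a thiocarbonyl oxide) to an alkene. The group on the reacting carbon of the ring sits under the dipole's middle atom, and the ring that holds the reacting double bond points away from that atom. In the sulfine, C7 is a methylene end with two hydrogens, double-bonded to S5. S5 carries the formal plus charge, and O3, singly bonded to S5, carries the formal minus charge. The other partner is a cyclopentene with its double bond between C4 and C6. C4 bears the trifluoromethyl group and a ring methylene; C6 bears one hydrogen and a ring methylene. The product is one neutral molecule with both formal charges gone. Two five-membered rings share the C4-C6 bond, and the new ring runs C4, C6, O3, S5, C7, with oxygen and sulfur as neighbours. C4 now has four carbon neighbours. S5 has two neighbours, O3 and C7, and C7 is a methylene between S5 and C4. The product is drawn with a defined configuration at C4 and at C6. Electronic energies in the gas phase are used throughout; only the level of the energy changes: the geometries are those of B3LYP-D3(BJ)/def2-SVP; reaction energies are differences between the separate, relaxed molecules of the two sides. This step's reaction energy reads -48.5 kcal/mol at B3LYP-D3(BJ)/def2-SVP and -40.1 kcal/mol at ωB97M-V/def2-TZVP; the shift is +8.4 kcal/mol. In this class, with 512 steps counted, shifts run from +6.5 kcal/mol to +9.6 kcal/mol in eight cases of ten, with a median of +8.1 kcal/mol; this step, not one of those counted, lies inside that span. For a further step in this class, the reaction energy at ωB97M-V/def2-TZVP is estimated as the one at B3LYP-D3(BJ)/def2-SVP plus 8.1 kcal/mol, with a margin of 1.6 kcal/mol (how far the span above reaches from its median); it is the shift's spread that the margin measures: how near either level comes to the true value is another matter. On this step: -48.5 kcal/mol plus 8.1 kcal/mol gives -40.4 kcal/mol, against -40.1 kcal/mol at ωB97M-V/def2-TZVP, 0.3 kcal/mol away, inside the margin.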